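`C=[C:3](O)[CH2:5][C@:2](C)(N)[OH:1]`

Let us start at the board with the bonds themselves. C3-O1 forms, C5-C3 breaks, C2-O1 breaks, and C2-C5, drawn single in the reactant, rises to a double bond in the product. The reactant is `C=[C:3](O)[CH2:5][C@:2](C)(N)[OH:1]`. In it C2 carries a methyl group, an amino group and the hydroxyl oxygen O1, and the methylene C5 links C2 to the enol carbon C3. The hydroxyl group leaves C2 and ends up on C3, while C5 lets go of C3 and stays with C2. We get two fragments, `C[C:2](N)=[CH2:5]` and `C=[C:3](O)[OH:1]`.

Now we trace the reacting atoms round: O1, C2, C5, C3, and back to O1. At the saddle point these reacting atoms form a ring of four atoms.

What do we want to know? How high is the barrier for this exchange, what does the fragmentation cost between the two ends of the path, and how does each number differ once we put other levels on the same set of optimised structures?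

We fix our convention before any number goes on the board: energies are given in electronic energy at B3LYP-D3(BJ)/def2-SVP in the gas phase, unless something else is named, and a barrier is counted from the minimum at the reactant end of the path.

For the climb, the calculation finds a barrier in electronic energy above the minimum at the reactant end of the path at B3LYP-D3(BJ)/def2-SVP in the gas phase that comes to 70.3 kcal/mol. For the two fragments against the reactant we write down a 9.8 kcal/mol reaction energy in electronic energy between the minima at the two ends of the path at B3LYP-D3(BJ)/def2-SVP in the gas phase.

Now we move along the board to the second column and keep the optimised structures as they are. Here we note a barrier in electronic energy above the minimum at the reactant end of the path at B3LYP/def2-SVP//B3LYP-D3(BJ)/def2-SVP in the gas phase that comes to 70.2 kcal/mol. As for the shift, going from B3LYP-D3(BJ)/def2-SVP to B3LYP/def2-SVP//B3LYP-D3(BJ)/def2-SVP, in electronic energy in the gas phase, moves the barrier, counted from the minimum at the reactant end of the path, by 0.1 kcal/mol, which counts as about the same. Between the ends of the path we have a 7.5 kcal/mol reaction energy in electronic energy between the minima at the two ends of the path at B3LYP/def2-SVP//B3LYP-D3(BJ)/def2-SVP in the gas phase.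

One column remains, and again the structures stay as they are. The computed result is a barrier in electronic energy above the minimum at the reactant end of the path at M06-2X/def2-TZVP//B3LYP-D3(BJ)/def2-SVP in the gas phase that comes to 76.3 kcal/mol. The fragmentation comes with a 13.3 kcal/mol reaction energy in electronic energy between the minima at the two ends of the path at M06-2X/def2-TZVP//B3LYP-D3(BJ)/def2-SVP in the gas phase. And for the shift of the barrier we write that going from B3LYP-D3(BJ)/def2-SVP to M06-2X/def2-TZVP//B3LYP-D3(BJ)/def2-SVP, in electronic energy in the gas phase, raises the barrier, counted from the minimum at the reactant end of the path, by 6.0 kcal/mol.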